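Which bonds change in the step `CC(C)O[C:10]1=[CH:7][CH:2]=[C:3](C)[CH2:4][S:8](=O)(=O)[CH2:6]1>>CC(C)O[C:10](/[CH:7]=[CH:2]\[C:3](C)=[CH2:4])=[CH2:6].O=[S:8]=O`, and how high is its barrier?

The reactant `C[C:3]1=[CH:2][CH:7]=[C:10](OC(C)C)[CH2:6][S:8](=O)(=O)[CH2:4]1` has a seven-membered ring with a sulfonyl group at S8, and the two ring atoms bonded to S8 are the methylene carbons C4 and C6. Next to C6 stands C10, which carries an isopropoxy group; next to C4 stands C3, which carries a methyl group. The step drawn here, read from left to right, is a cheletropic loss of sulfur dioxide from a 2,7-dihydrothiepine 1,1-dioxide to a hexa-1,3,5-triene whose middle double bond is cis along the chain. The ring holds two double bonds, C10-C7 and C2-C3, joined by the single bond C7-C2.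

Two bonds break, C6-S8 and C4-S8, and S8 leaves with its two oxygens as `O=S=O`. The ring opens to the chain `[CH2:4]=[C:3](C)/[CH:2]=[CH:7]\[C:10](=[CH2:6])OC(C)C`. C6-C10 rises to a double bond, so C6 becomes a methylene end on the carbon that bears the isopropoxy group. C3-C4 rises to a double bond, so C4 becomes a methylene end on the carbon that bears the methyl group. C7-C2 rises to a double bond, C10-C7 drops to a single bond, and C2-C3 drops to a single bond.

In this class one molecule passes through the saddle point; level, geometries and harmonic frequencies: B3LYP-D3(BJ)/def2-SVP; an ideal gas, 298.15 K, 1 atm; barriers count from the reactant at its lowest located minimum. Three terms lead from the electronic barrier to the free energy of activation: zero-point energy, thermal enthalpy, and minus the temperature times the entropy, each as a change. A correction of -2.7 kcal/mol leads from this step's barrier of 18.6 kcal/mol in electronic energy to 15.9 kcal/mol in free energy. The entropy term alone comes to -0.8 kcal/mol: a single molecule keeps its translation and nearly all its rotation on the way to the saddle point. 109 of this class's steps give a median correction of -4.0 kcal/mol; their middle four fifths span -4.7 kcal/mol to -3.1 kcal/mol; the step told here lies over that range. The rule to carry over: electronic barrier less 4.0 kcal/mol gives the barrier in free energy, within 0.9 kcal/mol for at least four in five counted steps. For this step the median correction gives 14.6 kcal/mol, the computed barrier 15.9 kcal/mol: a gap of 1.3 kcal/mol, outside the margin. B3LYP-D3(BJ)/def2-SVP puts this step's electronic barrier too low: on the same geometries ωB97M-V/def2-TZVP gives 36.5 kcal/mol.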